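Two molecules, each with its groups sitting directly on the reacting atoms: `C/[CH:4]=[N:5]/O.C[C:1](C)=[CH:9]O>>C[C:1]1(C)[N:5](O)[C@@H:4](C)[C@H:9]1O`. In this step a carbon-carbon bond forms, a carbon-nitrogen bond forms, a carbon-carbon double bond becomes a single bond and a carbon-nitrogen double bond becomes a single bond; the steps of its class, steps that start from two molecules, taken from a public data set and computed anew, all share this pattern of bonds between the same elements. The sorting looks at the changing bonds and at which of them share an atom, at nothing beyond in the molecules; the members hold up to 10 non-hydrogen atoms. Start with the oxime. C4 carries a methyl group and one hydrogen, and its double bond runs to N5, which carries a hydroxyl group. The other molecule is an enol: C1 carries two methyl groups, C9 carries one hydrogen and a hydroxyl group, and a double bond joins C1 to C9. All the reacting atoms belong to these two double bonds, two atoms from each molecule, and neither molecule has a formal charge as drawn. C9-C4 forms between the hydroxyl-bearing carbon of the enol and the methyl-bearing carbon of the oxime. C1-N5 forms between the carbon with the two methyl groups and the nitrogen with its hydroxyl group. C1-C9 drops to a single bond, and C4-N5 drops to a single bond. New in the product is a saturated four-membered ring of three carbons and one nitrogen, running C1, N5, C4, C9. N5 now bears three single bonds, C1 has four bonds to non-hydrogen atoms, and C4 and C9 are drawn as stereocentres. Barriers from the separated molecules, in electronic energy, in the gas phase, on geometries optimised at B3LYP-D3(BJ)/def2-SVP. 78.3 kcal/mol at B3LYP/def2-SVP, 69.9 kcal/mol at B3LYP-D3(BJ)/def2-SVP: this step's barrier moves by -8.4 kcal/mol between the two. Its class, 85 steps computed alike, has a median of -7.2 kcal/mol for that change, with eight of ten from -8.4 kcal/mol to -5.9 kcal/mol: this step lies at the lower edge of that span. For a next step computed alike expect the barrier at B3LYP-D3(BJ)/def2-SVP within 1.3 kcal/mol of its barrier at B3LYP/def2-SVP plus the class's median: in the class itself that held for eight of ten or more of the steps. This step's own barriers, 78.3 kcal/mol at B3LYP/def2-SVP and 69.9 kcal/mol at B3LYP-D3(BJ)/def2-SVP, differ by 8.4 kcal/mol; with the median added the sum reads 71.1 kcal/mol and misses by 1.2 kcal/mol: within the allowance. The 85 steps counted include this step.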